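`O=[C:7]1[CH:8]=[C:9](C(F)F)[C@H:4]1Cl`

C7-C4 is the one bond that has to break in `O=[C:7]1[CH:8]=[C:9](C(F)F)[C@H:4]1Cl>>O=[C:7]=[CH:8]/[C:9](C(F)F)=[CH:4]/Cl`, and no new bond forms between atoms that were apart. C7-C8 rises to a double bond, C9-C4 rises to a double bond, and C8-C9 drops to a single bond. As drawn, C7, C8, C9 and C4 make up a four-membered ring: C7 carries the oxygen, C9 the difluoromethyl group and C4 the chlorine. In `O=[C:7]=[CH:8]/[C:9](=[CH:4]/Cl)C(F)F` that ring is gone, and C7 carries double bonds to the oxygen and to C8.

The step drawn here, read from left to right, is an electrocyclic ring opening of a cyclobutenone to a vinylketene.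

The saddle point and the minima on both sides were optimised at B3LYP-D3(BJ)/def2-SVP in the gas phase; each further level named below is a single point on those geometries. Two questions are open. How high is the barrier on the way from the ring to the open chain? And how far does that number differ from one level to the next?

Barriers are counted from the minimum at the reactant end of the path; unless something else is named they are given in electronic energy, in the gas phase, at B3LYP-D3(BJ)/def2-SVP. For the opening of C7-C4, the calculation arrives at a barrier in electronic energy above the minimum at the reactant end of the path at B3LYP-D3(BJ)/def2-SVP in the gas phase that comes to 21.3 kcal/mol. The step as a whole comes with a reaction energy of -6.8 kcal/mol in electronic energy between the minima at the two ends of the path at B3LYP-D3(BJ)/def2-SVP in the gas phase.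

Now the basis set alone. What becomes of these two numbers at B3LYP-D3(BJ)/6-31G(d), which keeps the functional of the geometry's own level? For the ring opening there is now a barrier in electronic energy above the minimum at the reactant end of the path at B3LYP-D3(BJ)/6-31G(d)//B3LYP-D3(BJ)/def2-SVP in the gas phase that comes to 22.2 kcal/mol. The two ends of the step are separated by a reaction energy of -4.0 kcal/mol in electronic energy between the minima at the two ends of the path at B3LYP-D3(BJ)/6-31G(d)//B3LYP-D3(BJ)/def2-SVP in the gas phase. For this saddle point, going from B3LYP-D3(BJ)/def2-SVP to B3LYP-D3(BJ)/6-31G(d)//B3LYP-D3(BJ)/def2-SVP, in electronic energy in the gas phase, moves the barrier, counted from the minimum at the reactant end of the path, by 0.9 kcal/mol, which counts as about the same.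

Next comes a change of both functional and basis set. What does PBE0-D3(BJ)/def2-TZVP make of the step? The ring opening here costs a barrier in electronic energy above the minimum at the reactant end of the path at PBE0-D3(BJ)/def2-TZVP//B3LYP-D3(BJ)/def2-SVP in the gas phase that comes to 22.9 kcal/mol. Its two ends are separated by a reaction energy of -3.3 kcal/mol in electronic energy between the minima at the two ends of the path at PBE0-D3(BJ)/def2-TZVP//B3LYP-D3(BJ)/def2-SVP in the gas phase. On this path, going from B3LYP-D3(BJ)/def2-SVP to PBE0-D3(BJ)/def2-TZVP//B3LYP-D3(BJ)/def2-SVP, in electronic energy in the gas phase, raises the barrier, counted from the minimum at the reactant end of the path, by 1.6 kcal/mol.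

One level remains, again with another functional and another basis set. What are the two numbers at ωB97X-D/6-311+G(d,p)? The calculation has a barrier in electronic energy above the minimum at the reactant end of the path at ωB97X-D/6-311+G(d,p)//B3LYP-D3(BJ)/def2-SVP in the gas phase that comes to 25.5 kcal/mol. With it goes a reaction energy of -2.5 kcal/mol in electronic energy between the minima at the two ends of the path at ωB97X-D/6-311+G(d,p)//B3LYP-D3(BJ)/def2-SVP in the gas phase. For the breaking of C7-C4, going from B3LYP-D3(BJ)/def2-SVP to ωB97X-D/6-311+G(d,p)//B3LYP-D3(BJ)/def2-SVP, in electronic energy in the gas phase, raises the barrier, counted from the minimum at the reactant end of the path, by 4.2 kcal/mol.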